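Look at `N#CC/C=[C:9]1\[CH2:8][C:1](=O)[O:4]1` with me, and ask what a forecaster who had only the drawing thought on seeing it. The forecaster pictured the ring coming apart in a single event. You can read the bookkeeping off the drawing yourself: the lactone ring has four members, C1, O4, C9 and C8, with a carbonyl oxygen on C1 and an exocyclic double bond at C9 that carries the cyanomethyl group at its outer carbon. C8-C1 breaks and O4-C9 breaks. What is left? The allene `C=C=CCC#N` and carbon dioxide, `O=C=O`.

How high would the climb be? The forecaster reasoned that opening a small ring and releasing a very stable molecule should help the step along. It reasoned as well that two sigma bonds would have to give way at one saddle point, and that the allene would bring no special stabilisation. The cyanomethyl group was thought to sit too many atoms away to do much, so the forecaster expected only a slight help from it.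

Which bond would stretch further? The forecaster argued that the break of the carbon-carbon bond should run in front, since the carbonyl carbon could then draw acylium-like support from the ring oxygen while negative charge could spread over the methylene carbon and the exocyclic alkene. The carbon-oxygen bond to the vinylic carbon was expected to trail with only a moderate stretch. With one bond long and the other only partly so, the forecaster judged that the saddle point would lie midway between the two ends of the path.

Now to the optimised structures, geometry before energy. In the ring as it starts you find a C8-C1 distance of 1.53 Å at the reactant end of the path and an O4-C9 distance of 1.40 Å. Where is the carbon-carbon bond at the saddle point? The optimised geometry has a C8-C1 distance of 1.83 Å at the transition state. The forecast of 2.15 Å for C8-C1 came out 0.32 Å too long. And the ring carbon-oxygen bond? There the structure shows an O4-C9 distance of 2.10 Å. For this second length, the forecast of 1.85 Å for O4-C9 came out 0.25 Å too short.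

Lengths are one measure; how far has each bond come in its bonding? A word on definitions: bond orders are Wiberg bond orders in the IAO basis and charges are IAO charges, at B3LYP-D3(BJ)/def2-SVP. By that measure C8-C1 has covered 46% of the way to its product bond order at the transition state, and O4-C9 has covered 78% of the way to its product bond order. The guess that the carbon-carbon break would run in front does not hold: the carbon-oxygen break leads. Averaged, the two breaking bonds have made 62% of their change in bond order on average. As to where the saddle point lies on the path, the blind forecast that the transition state would be central does not hold: this is a late transition state.

The energy is left. The convention comes before any value: what follows is free energy (harmonic, 1 atm) at ωB97M-V/def2-TZVP on geometries from B3LYP-D3(BJ)/def2-SVP in the gas phase wherever nothing else is named, with each barrier counted from the minimum at the reactant end of the path. How high is the climb from the lactone? The calculation finds a 50.2 kcal/mol barrier in free energy (harmonic, 1 atm) above the minimum at the reactant end of the path at ωB97M-V/def2-TZVP//B3LYP-D3(BJ)/def2-SVP in the gas phase. Against that value, the blind forecast of 37.0 kcal/mol for the barrier in free energy (harmonic, 1 atm) above the minimum at the reactant end of the path at ωB97M-V/def2-TZVP//B3LYP-D3(BJ)/def2-SVP in the gas phase came out 13.2 kcal/mol too low.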